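Which of the two new bonds has come further when the system stands at the saddle point? We put the reaction on the board as drawn: `CC(=O)O/[CH:7]=[CH:5]/[CH:8]=[CH2:4].C[C:6](c1ccccc1)=[S:3]>>CC(=O)O[C@H:7]1[CH:5]=[CH:8][CH2:4][S:3][C@:6]1(C)c1ccccc1`. As drawn, from left to right, this step is a hetero-Diels-Alder reaction of a diene with a thiocarbonyl compound. Partner A is `[CH2:4]=[CH:8]/[CH:5]=[CH:7]/OC(C)=O`, which bears C4, C5, C7 and C8, and partner B is `C[C:6](=[S:3])c1ccccc1`, which bears S3 and C6.

Reading the drawing, we see that C7-C6 and C4-S3 are the two bonds that form. C6-S3 drops to a single bond, as do C7-C5 and C8-C4, while C5-C8 rises to a double bond. The product holds a ring of six atoms, with sulfur as its one heteroatom. Now the groups: C7 carries the ester oxygen of the acetate group, and C4 is a methylene end. C6 carries a methyl group and a phenyl group, and S3 carries no substituent. So the two ends of partner A differ, and so do the two ends of partner B. That leaves us with questions. How far has each new bond come at the saddle point? Which partner gives electrons to the other? How high is the climb, what does it cost to bend each partner, and where does the step end?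

At the saddle point the six reacting atoms stand in a ring, and the shape is exo, with the phenyl group as the reference. The optimised structure has lengths of 2.45 Å for C7-C6 and 2.26 Å for C4-S3 at the transition state. To speak of progress we need a measure: by bond order is meant the Wiberg bond order in the IAO basis, by charge the IAO charge, at B3LYP-D3(BJ)/def2-SVP. C7-C6 stands at 28% of its change in bond order at the transition state, and C4-S3 stands at 50% of its change in bond order. At the transition state, C4-S3 is further along than C7-C6, with a synchronicity of 0.72 at the transition state. Where does this point lie between the two ends of the path? The path has a single stage, and the saddle point is early.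

In which direction does charge move? Partner A has given up 0.12 e of charge at the transition state, and partner B has taken up 0.12 e of charge at the transition state. The frontier orbitals stand beside this: the gap from the HOMO of partner A to the LUMO of partner B at B3LYP-D3(BJ)/def2-SVP, 3.7 eV, is smaller than the gap from the HOMO of partner B to the LUMO of partner A at B3LYP-D3(BJ)/def2-SVP, 4.7 eV.

Now for the energies: unless something else is named, an energy here is an electronic energy at ωB97M-V/def2-TZVP on geometries from B3LYP-D3(BJ)/def2-SVP in the gas phase and a barrier is counted from the separated molecules. How high is the barrier? Keeping the structures of the saddle point and of the minima on both sides as B3LYP-D3(BJ)/def2-SVP gave them, the barrier in electronic energy above the separated molecules in the gas phase is 3.2 kcal/mol at B3LYP-D3(BJ)/def2-SVP, 6.8 kcal/mol at M06-2X/6-311+G(d,p), 6.3 kcal/mol at M06-2X/6-31G(d), 5.0 kcal/mol at PBE0-D3(BJ)/def2-TZVP and 9.9 kcal/mol at ωB97M-V/def2-TZVP. What does it cost to bend each partner into shape? The electronic distortion energy of partner A at B3LYP-D3(BJ)/def2-SVP in the gas phase, 18.7 kcal/mol, is larger than that of partner B, 5.4 kcal/mol. The 18.7 kcal/mol of electronic energy to distort partner A, the 5.4 kcal/mol of electronic energy to distort partner B and the electronic interaction energy of -20.9 kcal/mol between them add up to the barrier of 3.2 kcal/mol in electronic energy above the separated molecules at B3LYP-D3(BJ)/def2-SVP in the gas phase. Where does the step end? The calculation arrives at a reaction energy of -37.5 kcal/mol at ωB97M-V/def2-TZVP//B3LYP-D3(BJ)/def2-SVP in the gas phase, in electronic energy, between the separate, relaxed molecules of the two sides.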